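Read as drawn, `[N-:5]=[N+:2]=[O:1].CC(=O)[C:3]1=[CH:6]C(=O)C=CC1=O>>CC(=O)[C@:3]12C(=O)C=CC(=O)[C@H:6]1[N:5]=[N:2][O:1]2` places an acetyl group on C3 and a ring carbonyl group directly beside each of the alkene carbons C3 and C6. The step drawn here, read from left to right, is a 1,3-dipolar cycloaddition of nitrous oxide to an alkene.

Nitrous oxide is an open chain of three atoms, with O1 at one end, N2 in the middle and N5 at the other end. N2 carries the formal positive charge and N5 the formal negative charge, and each end atom is drawn with a double bond to N2. The alkene is a benzoquinone carrying an acetyl group: a carbocycle of six atoms that holds two ring carbonyl groups across the ring from each other and two carbon-carbon double bonds. One of these double bonds is C3-C6. Its C3 end bears the acetyl group and no hydrogen, and its C6 end bears one hydrogen. The other ring double bond stands between the two ring carbonyl carbons, and the drawn product keeps it, along with both ring carbonyl groups and the acetyl group.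

Two bonds form. O1-C3 joins the oxygen end of nitrous oxide to the carbon that bears the acetyl group, and N5-C6 joins the nitrogen end to the carbon that bears the hydrogen. O1-N2 drops to a single bond, and C3-C6 drops to a single bond. N5-N2 is drawn as a double bond on both sides of the arrow. At the saddle point the reacting atoms form a ring of five atoms. The product carries a new ring, fused to the carbocycle along C3-C6, in which C3 now bears O1 and the acetyl group and C6 bears N5 and its hydrogen; both carbons are drawn as stereocentres.

In this class two molecules meet at the saddle point; level, geometries and harmonic frequencies: B3LYP-D3(BJ)/def2-SVP; ideal gases, 298.15 K, 1 atm each; barriers count from the separated molecules. The Gibbs free energy of activation is the electronic barrier plus the changes in zero-point energy and thermal enthalpy, plus the entropy term, which is minus the temperature times the change in entropy. A correction of +12.0 kcal/mol leads from 24.8 kcal/mol in electronic energy to 36.8 kcal/mol in free energy. By itself the entropy term is +12.2 kcal/mol: two molecules that moved freely are one unit at the saddle point, and that motion is now vibration. Four in five of 76 counted reactions of the class show a correction from +11.7 kcal/mol to +12.3 kcal/mol, median +12.0 kcal/mol; here it lies inside that range. For a further reaction of the class: its electronic barrier plus 12.0 kcal/mol, margin 0.3 kcal/mol: enough in at least four of five counted reactions. Here: 36.8 kcal/mol by the sum, 36.8 kcal/mol by the calculation: 0.0 kcal/mol apart, inside the margin.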